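The reacting atoms sit in two small molecules. In `N=[C:2]=[NH:6]` the carbon C2 is doubly bonded to two nitrogens, N6 and a second one that bears no label, and each nitrogen carries one hydrogen. In `[O:4]=[CH:9][OH:3]` the carbon C9 bears one hydrogen, the doubly bonded O4 and the oxygen O3, and O3 carries H3. The step as drawn is `N=[C:2]=[NH:6].[O:4]=[CH:9][OH:3]>>N=[C:2]([NH2:6])[O:4][CH:9]=[O:3]`. As drawn, from left to right, this step is an addition of a carboxylic acid to a carbodiimide over a ring of six, giving the O-acylisourea. Two bonds form, N6-H3 and C2-O4, and O3-H3 breaks. C9-O3 rises to a double bond, O4-C9 drops to a single bond, and N6-C2 drops to a single bond.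

How high is the saddle point of this step? That question has several correct answers, and a discussion has to say which one it quotes: which kind of energy, and counted from which zero? The level is ωB97M-V/def2-TZVP//B3LYP-D3(BJ)/def2-SVP in the gas phase and the energies are given in electronic energy, unless something else is named; a barrier is counted from the separated molecules. The calculation arrives at a barrier of 11.0 kcal/mol at ωB97M-V/def2-TZVP//B3LYP-D3(BJ)/def2-SVP in the gas phase, in electronic energy, above the separated molecules.

The bare electronic energy opens the series. Zero-point energy is the vibrational energy that a molecule keeps even in its lowest quantum state. With this term included, the step has a barrier of 10.4 kcal/mol at ωB97M-V/def2-TZVP//B3LYP-D3(BJ)/def2-SVP in the gas phase, in electronic energy with zero-point energy, above the separated molecules. Enthalpy brings a barrier of 9.5 kcal/mol at ωB97M-V/def2-TZVP//B3LYP-D3(BJ)/def2-SVP in the gas phase, in enthalpy, above the separated molecules. Passing to free energy, the calculation has a barrier of 21.2 kcal/mol at ωB97M-V/def2-TZVP//B3LYP-D3(BJ)/def2-SVP in the gas phase, in free energy (harmonic, 1 atm), above the separated molecules. The treatment of the low modes is the next choice. Handled after Grimme, they give a barrier of 21.3 kcal/mol at ωB97M-V/def2-TZVP//B3LYP-D3(BJ)/def2-SVP in the gas phase, in free energy (low modes after Grimme, 1 atm), above the separated molecules. Then comes the standard state. A change of standard state yields a barrier of 19.3 kcal/mol at ωB97M-V/def2-TZVP//B3LYP-D3(BJ)/def2-SVP in the gas phase, in free energy (harmonic, 1 M), above the separated molecules. With the low modes after Grimme, the same standard state yields a barrier of 19.4 kcal/mol at ωB97M-V/def2-TZVP//B3LYP-D3(BJ)/def2-SVP in the gas phase, in free energy (low modes after Grimme, 1 M), above the separated molecules.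

All of these count from the separated molecules. A second zero is the complex that the two partners form. From this complex the calculation has a barrier of 20.4 kcal/mol at ωB97M-V/def2-TZVP//B3LYP-D3(BJ)/def2-SVP in the gas phase, in electronic energy, above the complex of the two partners. The free-energy counterpart is a barrier of 19.5 kcal/mol at ωB97M-V/def2-TZVP//B3LYP-D3(BJ)/def2-SVP in the gas phase, in free energy (harmonic, 1 M), above the complex of the two partners. How far apart do the two zeros lie? Counted from the complex of the two partners the barrier in electronic energy at B3LYP-D3(BJ)/def2-SVP in the gas phase is 13.1 kcal/mol higher than counted from the separated molecules. One caution: in a basis of this size each partner borrows the other's basis functions once the two are close, which lowers the complex and the transition state by a few kcal/mol against the separated molecules (basis-set superposition).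

Where does the step lead? The path ends at `N=C(N)OC=O`. The step has a reaction energy of -6.7 kcal/mol at B3LYP-D3(BJ)/def2-SVP in the gas phase, in electronic energy, between the minima at the two ends of the path. The calculation finds a reaction energy of -7.2 kcal/mol at ωB97M-V/def2-TZVP//B3LYP-D3(BJ)/def2-SVP in the gas phase, in electronic energy, between the minima at the two ends of the path.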